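What a forecaster had in this case was limited. It could see the structures, the bonds that change, the level and the medium, and it could see no number of the calculation: no energy, no distance, no bond order.

The step as drawn is `Br[C:3]([CH:9]=[CH2:7])=[CH2:8].c1cc(C[CH:5]=[O:1])co1>>Br[C:3]1=[CH:9][CH2:7][O:1][C@H:5](Cc2ccoc2)[CH2:8]1`. The step drawn here, read from left to right, is a hetero-Diels-Alder reaction of a diene with a heterodienophile. Partner A is `[CH2:7]=[CH:9][C:3](=[CH2:8])Br`, which bears C3, C7, C8 and C9, and partner B is `[O:1]=[CH:5]Cc1ccoc1`, which bears O1 and C5. The ends of partner A are the methylene carbons C7 and C8, and the bromine stands on C3, next to C8. In partner B the carbonyl carbon C5 carries one hydrogen and a methylene group that leads to the furan ring. Read off the drawing, C8-C5 and C7-O1 are the two bonds that form, and the product has a six-membered ring of C3, C9, C7, O1, C5 and C8. In that product C3-C9 rises to a double bond, while C8-C3, C9-C7 and C5-O1 each drop to a single bond.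

The forecaster judged the aldehyde carbonyl a poor dienophile with a strong and polarized pi bond. It reasoned that an unactivated aldehyde with no catalyst and no solvent stabilization would have to pay for this in the barrier. The forecaster argued that the bromine on C3 should make C8 the most nucleophilic end of the diene. It expected C8 to pair with the electrophilic carbonyl carbon C5, and it expected O1 to meet the less nucleophilic terminus C7. The forecaster concluded that C8-C5 should be considerably more developed than C7-O1 at the transition state, and that C7-O1 should stay clearly longer than C8-C5. The forecaster reasoned that a step releasing energy over a demanding barrier should have a transition state neither very early nor very late. It concluded that the transition state would be central.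

The computed structures come next. The path has a single stage. On the carbon side of the new ring the optimised structure has a C8-C5 distance of 2.02 Å at the transition state. The forecast of 2.05 Å for C8-C5 turned out 0.03 Å too long, which counts as a hit. On the oxygen side the calculation finds a C7-O1 distance of 2.07 Å. The forecast of 2.32 Å for C7-O1 turned out 0.25 Å too long. The path ends with a C8-C5 distance of 1.53 Å at the product end of the path and a C7-O1 distance of 1.41 Å.

Bond orders are the next measure. Bond orders are Wiberg bond orders in the IAO basis and charges are IAO charges, at B3LYP-D3(BJ)/def2-SVP. The two new bonds carry a C8-C5 bond order of 0.48 at the transition state and a C7-O1 bond order of 0.33. The diene carbons carry a C3-C9 bond order of 1.38, a C8-C3 bond order of 1.40 and a C9-C7 bond order of 1.50. The carbonyl group has a C5-O1 bond order of 1.44. How far have the two forming bonds come? C8-C5 stands at 49% of its change in bond order, and C7-O1 stands at 34% of its change in bond order. On average the two forming bonds stand at 41% of their change in bond order. The look of the saddle point comes into question here: the blind forecast that the transition state would be central holds: the transition state is central. Of the two new bonds, at the transition state, C7-O1 is less advanced than C8-C5.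

What do the separate molecules offer each other through their frontier orbitals? For this pair, the gap from the HOMO of partner B to the LUMO of partner A at B3LYP-D3(BJ)/def2-SVP, 5.0 eV, is smaller than the gap from the HOMO of partner A to the LUMO of partner B at B3LYP-D3(BJ)/def2-SVP, 5.9 eV. Each partner starts neutral as drawn. How much charge crosses between them? Partner A has given up 0.20 e of charge at the transition state, and partner B has taken up 0.20 e of charge at the transition state.

The energies remain. Unless something else is named, an energy here is an electronic energy at ωB97M-V/def2-TZVP on geometries from B3LYP-D3(BJ)/def2-SVP in the gas phase and a barrier is counted from the separated molecules. For the whole step the calculation gives a reaction energy of -29.3 kcal/mol between the separate, relaxed molecules of the two sides, in electronic energy at ωB97M-V/def2-TZVP//B3LYP-D3(BJ)/def2-SVP in the gas phase. What does it cost to bring the two partners into the saddle-point geometry? The 25.4 kcal/mol of electronic energy to distort partner A, the 15.5 kcal/mol of electronic energy to distort partner B and the electronic interaction energy of -22.3 kcal/mol between them add up to the barrier of 18.6 kcal/mol in electronic energy above the separated molecules at B3LYP-D3(BJ)/def2-SVP in the gas phase. What happens when a continuum of solvent replaces the gas phase? At B3LYP-D3(BJ)/def2-SVP, in electronic energy, the SMD (solvation model based on density) continuum model of acetonitrile in place of the gas phase raises the barrier, counted from the separated molecules, by 1.4 kcal/mol. With the other solvent, at B3LYP-D3(BJ)/def2-SVP, in electronic energy, the SMD (solvation model based on density) continuum model of toluene in place of the gas phase moves the barrier, counted from the separated molecules, by 0.7 kcal/mol: the two values count as about the same. How high is the climb itself? The barrier in electronic energy above the separated molecules in the gas phase, always with the saddle point and the minima on both sides as optimised at B3LYP-D3(BJ)/def2-SVP, comes to 18.6 kcal/mol at B3LYP-D3(BJ)/def2-SVP, 22.0 kcal/mol at B3LYP-D3(BJ)/def2-TZVP, 18.9 kcal/mol at PBE0-D3(BJ)/def2-TZVP, 21.6 kcal/mol at ωB97X-D/def2-SVP and 24.0 kcal/mol at ωB97M-V/def2-TZVP. The blind forecast of 31.0 kcal/mol for the barrier in electronic energy above the separated molecules at ωB97M-V/def2-TZVP//B3LYP-D3(BJ)/def2-SVP in the gas phase turned out 7.0 kcal/mol too high.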